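`C[C:3]#[C:2]C.C[BH:6]C`

Which of the bonds C3-B6, C2-H6 and B6-H6 are made and which is broken in the step `C[C:3]#[C:2]C.C[BH:6]C>>C/[C:3](=[CH:2]\C)[B:6](C)C`, and what are the molecules on its two sides?

The step drawn here, read from left to right, is a hydroboration of an alkyne by a free monomeric borane, boron and hydrogen adding to one side over four centres.

C3-B6 and C2-H6 are the two bonds to be made, and B6-H6 is the one to be broken. The alkyne `C[C:3]#[C:2]C` is a chain of four carbons with C3 and C2 as its inner pair, joined by a triple bond, and one methyl group sits on each of these two atoms. The borane `C[BH:6]C` is dimethylborane: B6 holds H6 and two methyl groups. The right-hand side is a single molecule, the alkenylborane `C/[CH:2]=[C:3](\C)[B:6](C)C`. In it C3-C2 is a double bond, with B6 on C3 and the former H6 on C2. As drawn, B6 and H6 lie on one side of that double bond, and the methyl groups on C3 and C2 lie on the other.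

The level is B3LYP-D3(BJ)/def2-SVP in the gas phase, for geometries and harmonic frequencies too; throughout this class two molecules become one; both reaction energies are differences between the separate, relaxed molecules of the two sides, product side less reactant side; free energies are for ideal gases at 298.15 K, each species at 1 atm. For this step the calculation gives a reaction energy of -47.2 kcal/mol in electronic energy and of -32.1 kcal/mol in free energy: its correction is +15.1 kcal/mol. By itself the entropy term is +11.5 kcal/mol: of two molecules' translation and rotation only one molecule's is left in the product; zero-point energy and thermal enthalpy make up the other +3.6 kcal/mol of the correction. For the 22,021 computed steps of whatever class in which two molecules become one, the largest with 28 non-hydrogen atoms, +18.1 kcal/mol is the median correction, and from +16.1 kcal/mol to +19.7 kcal/mol lie four in five; without a class to go by, the estimate is the electronic reaction energy plus 18.1 kcal/mol, give or take 2.0 kcal/mol. That count is mostly of cycloadditions, though, and a whole class of any kind can lie outside its margin, often at about 15 kcal/mol. In this class by itself 104 steps are counted: a median correction of +15.4 kcal/mol, with four in five from +13.8 kcal/mol to +16.6 kcal/mol; this step's own correction lies inside that range. To estimate the reaction energy in free energy of a further step of this class, add 15.4 kcal/mol to its electronic reaction energy and allow 1.6 kcal/mol, that range's farthest reach from its median; what the margin covers is the correction's spread, not the error of a reaction energy. On this step, by the count of molecules alone, -47.2 kcal/mol plus 18.1 kcal/mol gives -29.1 kcal/mol, 3.0 kcal/mol from the computed -32.1 kcal/mol: outside the count's margin of 2.0 kcal/mol. By the class's median, -47.2 kcal/mol plus 15.4 kcal/mol, the estimate for this step is -31.8 kcal/mol: a gap of 0.3 kcal/mol to the computed -32.1 kcal/mol, inside the class's margin of 1.6 kcal/mol; of the two the class's rule lands nearer.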